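Which bonds have to be made and broken in `C[Si](C)(C)C/[N:6]=[CH:5]/[O:4][C:7](C)=O>>C[Si](C)(C)C[N:6]([C:7](C)=O)[CH:5]=[O:4]`, and what is the molecule on each side?

N6-C7 is the new bond on the product side, and O4-C7 is gone from it. As drawn, from left to right, this step is a Mumm rearrangement.

Start with the reactant. C5, a carbon bearing one hydrogen, stands between N6 and O4, with C5-N6 drawn as a double bond and C5-O4 as a single bond. O4 is also joined to C7, the carbonyl carbon of an acetyl group; C7 bears a methyl group and a doubly bonded oxygen. N6 carries a methylene carbon, and that methylene bears a trimethylsilyl group.

Now the product. C7 passes from O4 to N6. C5-N6 drops to a single bond, and C5-O4 rises to a double bond. C5, its hydrogen and O4 now make up a formyl group, and O4 has C5 as its one partner. N6 has three carbon neighbours: C5 of the formyl group, C7 of the acetyl group, and the methylene carbon. The product is a nitrogen bearing an acetyl group, a formyl group and a trimethylsilylmethyl group.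

By reaction energy is meant the difference between the reactant and the product, each at its lowest located minimum; the geometries come from B3LYP-D3(BJ)/def2-SVP and stay the same at both levels; the energies are electronic, in the gas phase.

At B3LYP-D3(BJ)/def2-SVP this step's reaction energy is -18.8 kcal/mol; at B3LYP-D3(BJ)/def2-TZVP it is -17.1 kcal/mol: a shift of +1.7 kcal/mol.

Over 147 counted steps of this class, the shift has its median at +2.1 kcal/mol; +1.2 kcal/mol to +2.8 kcal/mol holds eight of ten; this step, one of those counted, lies inside that span.

With a further step of this class in hand, the estimate of the reaction energy at B3LYP-D3(BJ)/def2-TZVP is the value at B3LYP-D3(BJ)/def2-SVP plus 2.1 kcal/mol, allowing 0.9 kcal/mol, as far as that span reaches from the median; it is the shift's spread that the margin measures: how near either level comes to the true value is another matter.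

On this step: -18.8 kcal/mol plus 2.1 kcal/mol gives -16.7 kcal/mol; at B3LYP-D3(BJ)/def2-TZVP the calculation gives -17.1 kcal/mol, a gap of 0.4 kcal/mol, inside the margin.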